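At the reactant end of the path, with no bond yet changed, the two partners carry exactly the bonds drawn for them: `Fc1ccccc1[C:3]#[N+:5][S-:9].C[C:2]#[C:8]C(F)(F)F>>C[c:2]1[c:3](-c2ccccc2F)[n:5][s:9][c:8]1C(F)(F)F`. The step drawn here, read from left to right, is a 1,3-dipolar cycloaddition of a nitrile sulfide to an alkyne.

One partner, `Fc1ccccc1[C:3]#[N+:5][S-:9]`, is built on a chain of three atoms. C3 is a carbon joined to N5 by a triple bond, N5 carries a formal positive charge, and S9 is a terminal sulfur with a formal negative charge, attached to N5 by a single bond. C3 also bears a benzene ring, and on that ring a fluorine stands ortho to the point of attachment. The other partner, `C[C:2]#[C:8]C(F)(F)F`, is an alkyne whose two triple-bonded carbons carry different groups: C2 bears a methyl group and C8 bears a trifluoromethyl group. None of the four atoms C3, S9, C2 and C8 carries a hydrogen.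

The two ends of the chain meet the two ends of the alkyne in one definite pairing. C3, the carbon with the fluorinated aryl group, bonds to C2, the carbon with the methyl group, and the new bond C3-C2 forms. S9 bonds to C8, the carbon with the trifluoromethyl group, and the new bond S9-C8 forms. These two links close a ring, and no atom leaves. The product, `C[c:2]1[c:3](-c2ccccc2F)[n:5][s:9][c:8]1C(F)(F)F`, is an isothiazole with five ring atoms, which read in sequence C2, C3, N5, S9, C8.

Two drawn triple bonds are affected. C3-N5 and C2-C8 each stand as triple bonds on the left and as bonds of the ring on the right, with the same two atoms still joined. The link between nitrogen and sulfur is present on both sides of the equation. The formal charges on N5 and S9 are gone in the product, which is drawn neutral. Around the finished ring, the aryl group sits on C3 next to N5, the methyl group on C2, and the trifluoromethyl group on C8 next to S9. All three groups keep their own drawn bonds through the step.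

Counted from the complex of the two partners, the energies are electronic, at B3LYP-D3(BJ)/def2-SVP in the gas phase; how far a bond has come is measured by the share made of its change in Wiberg bond order from end to end of the path. The step has a barrier of 17.6 kcal/mol and a reaction energy of -68.4 kcal/mol. At the saddle point C3-C2 measures 2.40 Å (bond order 0.20) and S9-C8 measures 2.62 Å (bond order 0.23). 18%: so far, on the mean, the two forming bonds have come at the saddle point; over 205 steps of the class, computed alike, the median is 18%, and the middle eight tenths run from 16% to 20%: this step lies inside that span. Of these steps the half with a reaction energy of -75.4 kcal/mol or under has its saddle points at a median of 17%, the other half at 19%: in this class the bonds have come less far at the saddle points of the more downhill steps; this step is of the less downhill half. Three classes computed alike, in the order of their median reaction energies, each with that median and with the median of how far the bonds have come at its saddle points: this step's own class, 205 steps: -75.4 kcal/mol, 18%; 68 steps of the kind a [2+2] cycloaddition of two ketenes to a cyclobutane-1,3-dione: -27.8 kcal/mol, 39%; 210 steps of the kind an electrocyclic ring opening of a cyclobutene: -9.5 kcal/mol, 45%. B3LYP-D3(BJ)/def2-SVP puts this step's reaction energy too high: on the same geometries ωB97M-V/def2-TZVP gives -78.8 kcal/mol. At ωB97M-V/def2-TZVP the median reaction energy for this step's class would be about -83 kcal/mol in place of -75.4 kcal/mol.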